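`[H]/N=[CH:8]/[C:3](O)=[C:4](/C)N`

With C4-H8 to be made and C8-H8 to be broken in `[H]/N=[CH:8]/[C:3](O)=[C:4](/C)N>>C[CH:4](N)[C:3](O)=[C:8]=N`, what kind of step is this and what barrier does it carry? The bonds that change in this step: a carbon-hydrogen bond forms, a carbon-hydrogen bond breaks, a carbon-carbon single bond becomes a double bond and a carbon-carbon double bond becomes a single bond; the members of its class, steps that start from one molecule, drawn from a public data set and recomputed here, share this pattern. In the steps of one class the same bonds change and the same ones share an atom; the members have at most 8 non-hydrogen atoms. The reactant is an open-chain molecule that is an imine at one end and an enol at its centre. C8 is the imine carbon: it carries H8, a double bond to a nitrogen bearing one hydrogen, and a single bond to C3. C3 carries a hydroxyl group and is double-bonded to C4. C4 carries a methyl group and an amino group, so the hydroxyl group and the amino group stand at opposite ends of the same carbon-carbon double bond. The hydrogen H8 passes from C8 to C4, and these two carbons are both bonded to C3. C3-C8 rises to a double bond and C3-C4 drops to a single bond. At the saddle point the reacting atoms C3, C4, C8 and H8 form a ring of four atoms. What is new in the product is a ketenimine unit: C8 has double bonds on both sides, to C3 and to the nitrogen, and bears no hydrogen, while C4 is a saturated carbon with the former H8, the methyl group and the amino group. Gas phase, electronic energies, barriers from the minimum at the reactant end of the path; the geometries come from B3LYP-D3(BJ)/def2-SVP. At M06-2X/def2-TZVP this step's barrier is 80.6 kcal/mol, at ωB97M-V/def2-TZVP 79.6 kcal/mol: a move by -1.0 kcal/mol. Eight of ten of the 194 steps of its class computed alike show a move between -1.9 kcal/mol and -0.7 kcal/mol, with a median of -1.3 kcal/mol: this step lies inside that span. With the median of the class added, the barrier at M06-2X/def2-TZVP met the one at ωB97M-V/def2-TZVP within 0.6 kcal/mol in eight of ten or more of the counted steps; the same sum and allowance serve for a next step computed alike. Left as it stands, this step's 80.6 kcal/mol at M06-2X/def2-TZVP lies 1.0 kcal/mol from its barrier at ωB97M-V/def2-TZVP; the class's median added gives a sum of 79.3 kcal/mol, 0.3 kcal/mol away: within the allowance. This step belongs to the 194 steps counted.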